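Two bonds have to form between `FC(F)(F)[C:9]([CH:6]=[C:3]=[O:2])=[O:5]` and `C[C:10]#[CH:8]`: O5 must bond to one alkyne carbon, and C3 must bond to the other. As drawn, no bond breaks outright. O5-C9 drops to a single bond. C9-C6 gains double-bond character. C6-C3 drops to a single bond. C8-C10 drops to a double bond.

Now I read the ends of the alkyne. C10 carries the methyl group and C8 carries the hydrogen. On the other molecule, C9 carries the trifluoromethyl group, O5 is the acyl oxygen, and C3 is the ketene carbon. The fork is a matter of pairing: two atoms on one side, two alkyne ends on the other.

One way pairs O5 with C10 and C3 with C8: `FC(F)(F)[C:9]([CH:6]=[C:3]=[O:2])=[O:5].C[C:10]#[CH:8]>>C[c:10]1[o:5][c:9](C(F)(F)F)[cH:6][c:3](=[O:2])[cH:8]1`. I call this the substituted carbon at acyl oxygen path. It ends at `C[c:10]1[cH:8][c:3](=[O:2])[cH:6][c:9](C(F)(F)F)[o:5]1`. The other way pairs O5 with C8 and C3 with C10: `FC(F)(F)[C:9]([CH:6]=[C:3]=[O:2])=[O:5].C[C:10]#[CH:8]>>C[c:10]1[c:3](=[O:2])[cH:6][c:9](C(F)(F)F)[o:5][cH:8]1`. I call this the substituted carbon at ketene carbon path. It ends at `Cc1coc(C(F)(F)F)cc1=O`. Each product as drawn has a six-membered ring. In the first product the methyl group stands on the ring carbon bonded to the ring oxygen. In the second it stands on the ring carbon bonded to the carbonyl carbon.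

The bond orders are of Wiberg's kind, in the IAO basis, at B3LYP-D3(BJ)/def2-SVP. Three questions are open. Which new bond has come further at each transition state? How high is each barrier? What tells the two transition states apart?

I take the substituted carbon at acyl oxygen path now, one bond at a time. O5-C10 stands at 10% of its change in bond order at the transition state of the substituted carbon at acyl oxygen path. C3-C8 stands at 38% of its change in bond order. Which of the two has come further? C3-C8 is further along than O5-C10 at the transition state of the substituted carbon at acyl oxygen path.

I turn to the substituted carbon at ketene carbon path and ask the same of its two bonds. O5-C8 stands at 17% of its change in bond order at the transition state of the substituted carbon at ketene carbon path. C3-C10 stands at 33% of its change in bond order. Which one has come further here? C3-C10 is further along than O5-C8 at the transition state of the substituted carbon at ketene carbon path.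

Now the heights. Both paths start from the same two molecules, so they share one starting point. Barriers are counted from the separated molecules; unless something else is named they are given in electronic energy, in the gas phase, at ωB97M-V/def2-TZVP//B3LYP-D3(BJ)/def2-SVP. I set the two paths side by side. Going from the substituted carbon at acyl oxygen path to the substituted carbon at ketene carbon path raises the barrier in electronic energy above the separated molecules at ωB97M-V/def2-TZVP//B3LYP-D3(BJ)/def2-SVP in the gas phase by 5.4 kcal/mol, from 17.4 kcal/mol to 22.8 kcal/mol. What does the calculation say about the fork? The substituted carbon at acyl oxygen path is favoured over the substituted carbon at ketene carbon path, of the paths computed.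

Next I ask what tells the two transition states apart, one point at a time. Where does each stand along its path? The transition state is early in both paths. How far have the forming bonds come on average? The mean share of their change in bond order that the two forming bonds have made at the transition state of the substituted carbon at acyl oxygen path, 24%, and that at the transition state of the substituted carbon at ketene carbon path, 25%, are about the same. How evenly have the two forming bonds moved? The synchronicity at the transition state of the substituted carbon at acyl oxygen path, 0.40, is smaller than that at the transition state of the substituted carbon at ketene carbon path, 0.68.

I still have the two products to compare, each taken as a relaxed molecule. What does the calculation give for them? The reaction energy in electronic energy between the separate, relaxed molecules of the two sides at ωB97M-V/def2-TZVP//B3LYP-D3(BJ)/def2-SVP in the gas phase on the substituted carbon at ketene carbon path, -56.3 kcal/mol, is higher than that on the substituted carbon at acyl oxygen path, -58.6 kcal/mol.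

I look at the two barriers again, this time from the geometries themselves. The barrier in electronic energy above the separated molecules at B3LYP-D3(BJ)/def2-SVP in the gas phase on the substituted carbon at acyl oxygen path, 9.8 kcal/mol, is lower than that on the substituted carbon at ketene carbon path, 14.6 kcal/mol.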